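`FC(F)(F)[C:2](CCCC/[CH:6]=[CH:8]/[CH:5]=[CH2:4])=[CH2:7]`

The step has to make two new bonds: C4-C7 forms between the two methylene ends, and C6-C2 forms between the tethered end of the diene and the carbon that bears the trifluoromethyl group. The reactant `[CH2:4]=[CH:5]/[CH:8]=[CH:6]/CCCC[C:2](=[CH2:7])C(F)(F)F` carries its double bonds at C4-C5, C8-C6 and C7-C2. In the same step, C4-C5 drops to a single bond, C8-C6 drops to a single bond, C7-C2 drops to a single bond, and C5-C8 rises to a double bond. No atom leaves and no hydrogen moves, so reactant and product are isomers. A chain of four methylene groups links C2 to C6, so both reacting parts belong to one molecule. In the product `FC(F)(F)[C@@:2]12[CH2:7][CH2:4][CH:5]=[CH:8][C@@H:6]1CCCC2`, a new ring of six atoms runs through C2, C7, C4, C5, C8 and C6, and the four methylene groups close a second ring of six with C2 and C6. The trifluoromethyl group stands on C2 in both structures, and a hydrogen stands on C6 in both.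

The step drawn here, read from left to right, is an intramolecular Diels-Alder reaction.

The saddle point and the minima on both sides were optimised at B3LYP-D3(BJ)/def2-SVP, and every other level named here is a single point on those geometries. How high is the barrier on these structures? How much does the number depend on the level used for the energy alone, with the nuclei left where they are?

Unless something else is named, an energy here is an electronic energy at B3LYP-D3(BJ)/def2-SVP in the gas phase, and a barrier is counted from the reactant at its lowest located minimum. For this saddle point, the calculation gives a barrier in electronic energy above the reactant at its lowest located minimum at B3LYP-D3(BJ)/def2-SVP in the gas phase that comes to 23.9 kcal/mol. The next single point brings a barrier in electronic energy above the reactant at its lowest located minimum at PBE0-D3(BJ)/def2-TZVP//B3LYP-D3(BJ)/def2-SVP in the gas phase that comes to 25.8 kcal/mol. The one after it shows a barrier in electronic energy above the reactant at its lowest located minimum at M06-2X/6-311+G(d,p)//B3LYP-D3(BJ)/def2-SVP in the gas phase that comes to 26.9 kcal/mol. The third of the three single points yields a barrier in electronic energy above the reactant at its lowest located minimum at ωB97X-D/6-311+G(d,p)//B3LYP-D3(BJ)/def2-SVP in the gas phase that comes to 29.7 kcal/mol.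

How much energy lies between the two sides of the step, level by level? The optimised minima give a reaction energy in electronic energy between the separate, relaxed molecules of the two sides at B3LYP-D3(BJ)/def2-SVP in the gas phase that comes to -40.5 kcal/mol. The single point taken up first above shows a reaction energy in electronic energy between the separate, relaxed molecules of the two sides at PBE0-D3(BJ)/def2-TZVP//B3LYP-D3(BJ)/def2-SVP in the gas phase that comes to -43.7 kcal/mol. The second one brings a reaction energy in electronic energy between the separate, relaxed molecules of the two sides at M06-2X/6-311+G(d,p)//B3LYP-D3(BJ)/def2-SVP in the gas phase that comes to -42.9 kcal/mol. The third one yields a reaction energy in electronic energy between the separate, relaxed molecules of the two sides at ωB97X-D/6-311+G(d,p)//B3LYP-D3(BJ)/def2-SVP in the gas phase that comes to -43.0 kcal/mol.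

The barriers can now be set against the geometry's own level as shifts, in the same order as before. In electronic energy in the gas phase, the change from B3LYP-D3(BJ)/def2-SVP to PBE0-D3(BJ)/def2-TZVP//B3LYP-D3(BJ)/def2-SVP raises the barrier, counted from the reactant at its lowest located minimum, by 1.8 kcal/mol. For the second single point, in electronic energy in the gas phase, the change from B3LYP-D3(BJ)/def2-SVP to M06-2X/6-311+G(d,p)//B3LYP-D3(BJ)/def2-SVP raises the barrier, counted from the reactant at its lowest located minimum, by 2.9 kcal/mol. For the third, in electronic energy in the gas phase, the change from B3LYP-D3(BJ)/def2-SVP to ωB97X-D/6-311+G(d,p)//B3LYP-D3(BJ)/def2-SVP raises the barrier, counted from the reactant at its lowest located minimum, by 5.8 kcal/mol.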